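`C[C:7]#[N+:5][S-:9].C[C:6](C)=[CH:8]C1CC1`

Which bonds have to be made, and which broken, among C7, N5, S9, C8 and C6 in `C[C:7]#[N+:5][S-:9].C[C:6](C)=[CH:8]C1CC1>>C[C:7]1=[N:5][S:9][C@@H:8](C2CC2)[C:6]1(C)C`?

As drawn, from left to right, this step is a 1,3-dipolar cycloaddition of a nitrile sulfide to an alkene.

Two bonds are new on the product side: C7-C6 and S9-C8. No pair of atoms is parted, and nothing in the drawing breaks outright. C7-N5 drops to a double bond, and C6-C8 drops to a single bond.

What are the two molecules on the left? `C[C:7]#[N+:5][S-:9]` is the nitrile sulfide: a methyl group on C7, C7 triple-bonded to N5, and N5 single-bonded to S9, with a formal plus charge on N5 and a formal minus charge on S9. `C[C:6](C)=[CH:8]C1CC1` is the alkene, with C6 double-bonded to C8.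

What sits at the alkene carbons? C6 carries two methyl groups and is the carbon that meets C7. C8 carries one hydrogen and a cyclopropyl group and is the carbon that meets S9.

And the molecule on the right? `C[C:7]1=[N:5][S:9][C@@H:8](C2CC2)[C:6]1(C)C` is one neutral molecule with a five-membered ring, running C7, N5, S9, C8, C6 and back to C7. The formal charges on N5 and S9 are gone, and the product is drawn with one defined configuration at C8.

The geometries come from B3LYP-D3(BJ)/def2-SVP and stay the same at both levels; a reaction energy is the difference between the separate, relaxed molecules of the two sides; the energies are electronic, in the gas phase.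

At B3LYP-D3(BJ)/def2-SVP this step's reaction energy is -41.1 kcal/mol; at B3LYP-D3(BJ)/def2-TZVP it is -37.8 kcal/mol: the reaction energy shifts by +3.3 kcal/mol.

For this class (792 counted steps), the shift has its median at +3.6 kcal/mol; +2.7 kcal/mol to +4.7 kcal/mol holds eight of ten; among those counted, this step lies inside that span.

With a further step of this class in hand, its reaction energy at B3LYP-D3(BJ)/def2-SVP plus 3.6 kcal/mol stands for the one at B3LYP-D3(BJ)/def2-TZVP, with a margin of 1.1 kcal/mol, as far as that span reaches from the median; it is the shift's spread that the margin measures: how near either level comes to the true value is another matter.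

For this step the rule yields -41.1 kcal/mol plus 3.6 kcal/mol, that is -37.5 kcal/mol, where B3LYP-D3(BJ)/def2-TZVP gives -37.8 kcal/mol, 0.3 kcal/mol away, inside the margin. B3LYP-D3(BJ)/def2-TZVP puts this step's reaction energy too high: on the same geometries ωB97M-V/def2-TZVP gives -49.4 kcal/mol.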